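`COC(=O)[C:8](OC(C)=O)=[CH2:7].FC(F)(F)[C:9](=[O:1])[O:4][OH:2]`

Start with what sits on the two carbons of the double bond C7-C8. C8 carries two groups, an acetoxy group and a methyl ester group. C7 is a plain methylene end with neither. On the other partner, O2 bears H2 and is joined to O4. O4 in turn sits on C9, and C9 also holds the carbonyl oxygen O1 and a trifluoromethyl group.

The reaction as drawn is `COC(=O)[C:8](OC(C)=O)=[CH2:7].FC(F)(F)[C:9](=[O:1])[O:4][OH:2]>>COC(=O)[C@:8]1(OC(C)=O)[CH2:7][O:2]1.FC(F)(F)[C:9]([OH:1])=[O:4]`

The step drawn here, read from left to right, is an epoxidation of an alkene by a peracid (the Prilezhaev reaction).

Reading the two sides against each other, O2 leaves the peracid and ends up on both C7 and C8. C7-O2 and C8-O2 form, and O2-O4 breaks. H2 moves as well: O2-H2 breaks and H2-O1 forms, and O1 becomes the hydroxyl oxygen of the acid. C7-C8 drops to a single bond, C9-O1 drops to a single bond, and O4-C9 rises to a double bond. The drawn product `COC(=O)[C@]1(OC(C)=O)CO1` has a three-membered ring of two carbons and one oxygen. The drawing says nothing on when each of these bonds changes.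

By bond order is meant the Wiberg bond order in the IAO basis. The setting, unless another is named: electronic energy, B3LYP-D3(BJ)/def2-SVP, the gas phase, with a barrier measured from the complex of the two partners.

Where does the transition state lie? 25% of the stretch of the path in which the bonds change lies before the transition state. Judged by how far the bond changes have come at the transition state, 22% on average (under 40% early, over 60% late), the transition state is early; the per cent of the stretch says where it lies on the way, which is another measure.

Now look at the atoms around O2: at 25% of the stretch of the path in which the bonds change, the electronic energy at B3LYP-D3(BJ)/def2-SVP in the gas phase is 25.0 kcal/mol above the complex of the two partners, with C7-O2 at 2.06 Å (bond order 0.32), C8-O2 at 2.28 Å (0.17), H2-O1 at 1.74 Å (0.11), O2-H2 at 0.99 Å (0.75), O2-O4 at 1.80 Å (0.54).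

How high is the climb? The computed climb comes out as a barrier of 25.0 kcal/mol in electronic energy above the complex of the two partners at B3LYP-D3(BJ)/def2-SVP in the gas phase, with a barrier of 31.7 kcal/mol in electronic energy above the complex of the two partners at ωB97M-V/def2-TZVP//B3LYP-D3(BJ)/def2-SVP in the gas phase beside it.

The two ends of the double bond carry different groups as drawn. Of the two new bonds to O2, does one change first, or do they change together? Along the path C8-O2 lags behind C7-O2. C7-O2 is half changed at 34% of the stretch of the path in which the bonds change, and C8-O2 is half changed at 70% of that stretch.

And how do the two bonds that break at O2, O2-O4 and O2-H2, stand to each other? Along the path O2-O4 changes before O2-H2.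

What about the hydrogen: do O2-H2 and H2-O1 change together or one after the other? Along the path H2-O1 and O2-H2 change together. The path runs in two stages through a single transition state, with no minimum between them.

Now look at H2 and the bonds on either side of it: at 76% of the stretch of the path in which the bonds change, the electronic energy at B3LYP-D3(BJ)/def2-SVP in the gas phase is 0.1 kcal/mol below the complex of the two partners, with C7-O2 at 1.44 Å (bond order 0.89), C8-O2 at 1.83 Å (0.51), H2-O1 at 1.57 Å (0.24), O2-H2 at 1.08 Å (0.60), O2-O4 at 2.34 Å (0.04).

From the point at 76% of that stretch the energy has 51.8 kcal/mol yet to fall to the minimum at the product end of the path. The calculation gives a reaction energy that comes to -51.9 kcal/mol in electronic energy between the minima at the two ends of the path at B3LYP-D3(BJ)/def2-SVP in the gas phase.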